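Which bonds have to be made here, and which broken? Read them off the drawing with me: `C[c:11]1[n:4][n:1][cH:6][n:2][n:7]1.CCS[CH:10]=[CH2:5]>>CCS[C@H:10]1[C@:11]2(C)[N:4]=[N:1][C@@H:6]([N:2]=[N:7]2)[CH2:5]1`. As drawn, from left to right, this step is a Diels-Alder reaction of an azine with an alkene.

You need two new bonds: C11-C10 forms, and C6-C5 forms. And what breaks? No pair of bonded atoms comes apart; the changes lie in the bonds between atoms that stay linked. C10-C5 drops to a single bond. N4-N1 rises to a double bond, and N7-N2 rises to a double bond. C11-N4, C11-N7, N1-C6 and N2-C6 each drop to a single bond.

What are the molecules? On the left you have a six-membered ring of four nitrogens and two carbons, with C11 and C6 opposite each other, and beside it an alkene with an ethylthio group on one end. What sits at the reacting atoms? C11 carries a methyl group and C6 a hydrogen. C10 carries the sulfur of the ethylthio group and a hydrogen, and C5 is a methylene end. On the right you have one bicyclic molecule: C11 and C6 are its bridgeheads, linked by three bridges of two atoms each, namely N4 and N1, N7 and N2, C10 and C5.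

By reaction energy is meant the difference between the separate, relaxed molecules of the two sides; both levels are run on one set of geometries, from B3LYP-D3(BJ)/def2-SVP; electronic energies in the gas phase are used throughout. This step's reaction energy is -20.9 kcal/mol at B3LYP-D3(BJ)/def2-SVP and -22.7 kcal/mol at ωB97M-V/def2-TZVP: the reaction energy shifts by -1.8 kcal/mol. Over 586 counted steps of this class, the median shift is -3.8 kcal/mol, with eight of ten between -5.1 kcal/mol and -2.7 kcal/mol; this step, one of those counted, lies over that span. On a further step of the class, the estimate of the reaction energy at ωB97M-V/def2-TZVP is the value at B3LYP-D3(BJ)/def2-SVP less 3.8 kcal/mol, allowing 1.3 kcal/mol (how far the span above reaches from its median); what the margin covers is the shift's spread among the counted steps, not the error of either level. On this step: -20.9 kcal/mol less 3.8 kcal/mol gives -24.7 kcal/mol; the calculation at ωB97M-V/def2-TZVP has -22.7 kcal/mol, a gap of 2.0 kcal/mol, outside the margin.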